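`N#CC[N:3]=[N+:9]=[N-:4].C[C:8]#[C:1]c1cccnc1`

Let us start with what has to be made and what has to be broken: two bonds form, N3-C8 and N4-C1, and the drawing asks us to break none. We write the whole reaction on the board: `N#CC[N:3]=[N+:9]=[N-:4].C[C:8]#[C:1]c1cccnc1>>C[c:8]1[n:3](CC#N)[n:9][n:4][c:1]1-c1cccnc1`. In the azide, N3 carries the cyanomethyl group, N9 is the central atom with the formal plus charge, and N4 is the terminal atom with the formal minus charge. In the alkyne, C8 carries the methyl group, C1 carries the pyridine ring, and C8-C1 is drawn as a triple bond. Reading across the arrow, N3 ends up bonded to C8, N4 ends up bonded to C1, and N9 stays between N3 and N4 with no new partner. The product holds a five-membered ring of three nitrogens and two carbons. The cyano group and the pyridine ring are drawn alike on both sides of the arrow.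

As drawn, from left to right, this step is a 1,3-dipolar cycloaddition of an azide to an alkyne.

N3-C8 and N4-C1 are the bonds we watch along the path from the reactant end to the product end, and we need to agree on how we talk about it. Here the level is B3LYP-D3(BJ)/def2-SVP in the gas phase, energies are told in electronic energy and a barrier is measured from the complex of the two partners, save where something else is named. By bond order is meant the Wiberg bond order in the IAO basis, by charge the IAO charge.

Let us put a finger on the two pairs of atoms that have to join, N3 with C8 and N4 with C1, as the calculation has them: at 3% of the stretch of the path in which the bonds change, the electronic energy at B3LYP-D3(BJ)/def2-SVP in the gas phase is 16.6 kcal/mol above the complex of the two partners, with N3-C8 at 2.48 Å (bond order 0.07), N4-C1 at 2.52 Å (0.07).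

We keep our eyes on the same pairs and turn to the top of the climb. Where does the transition state lie? The transition state is reached at 28% of the stretch of the path in which the bonds change. How high is that top? In the calculation the step has a 21.6 kcal/mol barrier at B3LYP-D3(BJ)/def2-SVP in the gas phase, in electronic energy, above the complex of the two partners. Beside it stands a 25.4 kcal/mol barrier at ωB97M-V/def2-TZVP//B3LYP-D3(BJ)/def2-SVP in the gas phase, in electronic energy, above the complex of the two partners. How far have the bond changes come at that top? Judged by how far the bond changes have come at the transition state, 21% on average (under 40% early, over 60% late), the transition state is early; the per cent of the stretch says where it lies on the way, which is another measure. Along the path the bonds change in one stage.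

Now we go on toward the ring and look again at N3-C8 and N4-C1, the two bonds that the drawing asks for, at the next point we mark on the board: at 50% of the stretch of the path in which the bonds change, the electronic energy at B3LYP-D3(BJ)/def2-SVP in the gas phase is 14.8 kcal/mol above the complex of the two partners, with N3-C8 at 2.01 Å (bond order 0.52), N4-C1 at 1.94 Å (0.59). At 50% of that stretch the path is not yet at its end: the energy there lies 80.6 kcal/mol above the minimum at the product end of the path. The calculation gives a -65.8 kcal/mol reaction energy at B3LYP-D3(BJ)/def2-SVP in the gas phase, in electronic energy, between the minima at the two ends of the path.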